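I start at the reactant end of the path, where `C[Se@:9](=[O:7])[C:8](C)(CC(F)F)[CH3:4]` has all its bonds as drawn. I take the atoms one at a time. Se9 carries a methyl group and O7, and it is bonded to C8. C8 carries four groups: Se9, a plain methyl group, a difluoroethyl chain and C4. C4 is a methyl carbon as well, and H4 is one of its three hydrogens. O7 has no hydrogen yet. H4 and O7 are the atoms I keep in view.

Now I write the whole step down: `C[Se@:9](=[O:7])[C:8](C)(CC(F)F)[CH3:4]>>C[Se:9][OH:7].C[C:8](CC(F)F)=[CH2:4]`.

The step drawn here, read from left to right, is a selenoxide syn elimination.

I go through the bonds one by one. H4-O7 forms. H4-C4 breaks. C8-Se9 breaks. Se9-O7 drops to a single bond, and C4-C8 rises to a double bond in `[CH2:4]=[C:8](C)CC(F)F`. Se9 leaves with its methyl group, O7 and H4 as `C[Se:9][OH:7]`. So H4 moves from C4 to O7, and C8 parts from Se9. The drawing settles which atoms change partners. It gives me no energies and no positions along the path.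

I fix my terms now. The charges are IAO charges and the bond orders are of Wiberg's kind, in the IAO basis. Energies are given in electronic energy at B3LYP-D3(BJ)/def2-SVP in the gas phase and a barrier is counted from the minimum at the reactant end of the path, unless something else is named.

I look at H4-O7, H4-C4 and C8-Se9. 1% of the way along the stretch of the path in which the bonds change, the electronic energy at B3LYP-D3(BJ)/def2-SVP in the gas phase lies 4.6 kcal/mol above the minimum at the reactant end of the path; H4-O7 measures 2.04 Å (bond order 0.05), H4-C4 measures 1.11 Å (0.90), C8-Se9 measures 2.13 Å (0.74).

Now I go to the top of the climb. Where does the transition state lie? The transition state comes at 58% of the stretch of the path in which the bonds change. How far have the bond changes come there? Judged by how far the bond changes have come at the transition state, 46% on average (under 40% early, over 60% late), the transition state is central; the per cent of the stretch says where it lies on the way, which is another measure. And how high is that top? The calculation gives a barrier that comes to 16.3 kcal/mol in electronic energy above the minimum at the reactant end of the path at B3LYP-D3(BJ)/def2-SVP in the gas phase. Beside it stands a barrier that comes to 24.5 kcal/mol in electronic energy above the minimum at the reactant end of the path at ωB97M-V/def2-TZVP//B3LYP-D3(BJ)/def2-SVP in the gas phase.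

H4 is the atom in transit, and two of the bonds meet on it. Do H4-C4 and H4-O7 change together, or one after the other? Along the path H4-C4 and H4-O7 change together.

Next I turn to C8-Se9. Where does it stand against H4-C4 at the transition state? At the transition state, C8-Se9 and H4-C4 are about equally far along. The path runs in one stage.

I look at the same three bonds again, H4-O7, H4-C4 and C8-Se9. 98% of the way along the stretch of the path in which the bonds change, the electronic energy at B3LYP-D3(BJ)/def2-SVP in the gas phase lies 0.6 kcal/mol below the minimum at the reactant end of the path; H4-O7 measures 0.98 Å (bond order 0.80), H4-C4 measures 1.93 Å (0.07), C8-Se9 measures 2.89 Å (0.07). The path goes on beyond the point at 98% of that stretch: the energy there is still 6.3 kcal/mol above the minimum at the product end of the path. For the whole step there is a reaction energy that comes to -6.9 kcal/mol in electronic energy between the minima at the two ends of the path at B3LYP-D3(BJ)/def2-SVP in the gas phase.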